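`Fc1ccccc1[C:9]1=[CH:6][CH2:8][S:1][CH:3]=[CH:2]1`

I start with the groups. A fluorophenyl group sits on C9, and it is the one substituent on the sulfur ring. The fluorine stands on that aryl ring, on the position next to the carbon bonded to C9. C9 has C6 and C2 as its ring neighbours. C6 and C2 carry one hydrogen each. C8 carries two hydrogens and no group. C3 carries one hydrogen. S1 sits between C8 and C3. So neither end of the bond in question bears a substituent.

Here is the step as drawn: `Fc1ccccc1[C:9]1=[CH:6][CH2:8][S:1][CH:3]=[CH:2]1>>Fc1ccccc1/[C:9]([CH:6]=[CH2:8])=[CH:2]/[CH:3]=[S:1]`.

The sulfur ring on the left has six atoms. On the left, C6-C9 and C2-C3 are double bonds. On the right, that ring is gone, and the aryl ring is the only ring left. C3 is now a thiocarbonyl carbon, and C8 is a terminal methylene carbon.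

The step drawn here, read from left to right, is a six-electron ring opening of a 2H-thiopyran, in which the bond from sulfur to the saturated ring carbon breaks, to an open-chain thiocarbonyl compound with a cis middle double bond.

I list what must move. S1-C8 breaks, and it is the one bond drawn as breaking. S1-C3 rises to a double bond. C8-C6 rises to a double bond. C9-C2 rises to a double bond. C6-C9 drops to a single bond. C2-C3 drops to a single bond.

Now the expectations from the structures. The forecaster reasoned that the thiocarbonyl end would be a weak double bond. It expected the open chain to lie above the ring, so the opening should be uphill. The forecaster concluded that the transition state should be late, with the bond to sulfur already long. The forecaster thought the fluorophenyl group on C9 would trim the barrier a little. The forecaster expected a path in one stage, since a concerted opening through a single saddle point should have no second event.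

I have my list of things to test. Now the path. What follows is electronic energy at B3LYP-D3(BJ)/def2-SVP in the gas phase, with each barrier counted from the minimum at the reactant end of the path, wherever nothing else is named. By bond order is meant the Wiberg bond order in the IAO basis.

Where does the transition state lie? The transition state lies at 67% of the stretch of the path in which the bonds change.

I keep my eye on S1-C8 at this point: at 67% of the stretch of the path in which the bonds change, the electronic energy at B3LYP-D3(BJ)/def2-SVP in the gas phase is 23.1 kcal/mol above the minimum at the reactant end of the path, with S1-C8 at 2.61 Å (bond order 0.29).

How high is the climb? The calculation gives a barrier of 31.4 kcal/mol above the minimum at the reactant end of the path, in electronic energy at ωB97M-V/def2-TZVP//B3LYP-D3(BJ)/def2-SVP in the gas phase. Beside it stands a barrier of 23.1 kcal/mol above the minimum at the reactant end of the path, in electronic energy at B3LYP-D3(BJ)/def2-SVP in the gas phase.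

The blind forecast of 33.0 kcal/mol for the barrier in electronic energy above the minimum at the reactant end of the path at B3LYP-D3(BJ)/def2-SVP in the gas phase lies 9.9 kcal/mol over the calculated value.

Now the place of the saddle point: the blind forecast that the transition state would be late holds: at the transition state the breaking bond stands at 76% of its change in bond order; under 40% counts as early and over 60% as late, so it is late; the per cent of the stretch measures something else, the place on the way.

The blind forecast that the path would run in one stage holds: the path has a single stage.

I go on along the path and stay with S1-C8: at 99% of the stretch of the path in which the bonds change, the electronic energy at B3LYP-D3(BJ)/def2-SVP in the gas phase is 22.2 kcal/mol above the minimum at the reactant end of the path, with S1-C8 at 2.90 Å (bond order 0.12).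

Next comes a reaction energy of 21.2 kcal/mol between the minima at the two ends of the path, in electronic energy at B3LYP-D3(BJ)/def2-SVP in the gas phase.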